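`C[O:1][c:5]1ccc[cH:10][c:8]1-[c:9]1[c:3]2[cH:7]c(Cl)ccc2n(Cc2ccccc2F)[c:11]1[C:6](O)=[O:2]`

You asked what it costs to swing the methoxy-bearing benzene ring about C8-C9, and the drawing itself gives the way in. Start at the far end, at the fluorine on the benzyl ring. Follow the benzyl carbon to the indole nitrogen, and glance across the benzo ring of the indole, where a chlorine sits and H7 rides on the ring carbon beside C3. From the nitrogen step to C11, and from C11 step to C9. At C9 the bond C8-C9 leaves the indole for the other benzene ring, and that bond is the moving part. The step is the passage of two joined aromatic rings through one plane. Now look at what stands around it. Of the four atoms beside the axis, C10 bears a hydrogen, C5 bears a methoxy group, C3 belongs to a fused ring and C11 bears an acyl carbon. Label C6 is the acid carbon, O2 its carbonyl oxygen, and O1 the oxygen on C5. Going through the plane brings C5 past C3 and C10 past C11. Keep that pairing in mind. The origin of both geometries and energies is a neural network potential named OrbMol v2.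

The forecaster read this as a biaryl with its ortho places largely filled, though the smaller ring of the indole splayed its neighbours outward and left milder crowding than in a true biphenyl. In the flat form the forecaster saw O1 pressed against H7 while H10 ran into the acid group at C6, with both clashes developing at once. The acid was expected to escape by turning well out of the indole plane, and the methoxy methyl to point away from the inter-ring bond, leaving O1 facing H7 with only its lone-pair side. The forecaster also pictured C8-C9 stretching a little and both rings bending to open the contacts. The starting minimum was judged strongly twisted yet short of perpendicular, with some conjugation kept and a weak hydrogen bond possible from the acid hydrogen to O1 or to the ring face. Losing that contact and the conjugation of the acid on the way to the flat form was then added to the cost of the ortho clashes to reach a barrier estimate.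

Here is what the calculation found. The zero is the starting minimum, with gas-phase electronic energy. The climb from the starting form reaches a saddle point 16.0 kcal/mol above the start. A single starting conformer stands behind the barrier. The forecaster's figure can now be scored. The guess for the barrier, 14.0 kcal/mol, was 2.0 kcal/mol too low. The same crossing gives a barrier of 14.4 kcal/mol for the way back. Counted from the start, the final form is 1.6 kcal/mol higher.

Now the geometry, beginning at the axis. At the top of the barrier the twist about C8-C9 comes to 1°; it is about 65° in the starting form and about 65° in the final form. On the twist at the start the forecaster said 63°, which is about 2° too narrow. The dihedral angle C5-C8-C9-C11 measures -179° at the top of the barrier. The contacts at each edge read like this. Where C5 passes C3, O1···H7 closes to 1.98 Å at the top of the barrier. Where C10 passes C11, the nearest approach is H10···C6 at 2.10 Å. Look also at the angle at C9. In the starting form the angle C8-C9-C11 is 130°, at the top of the barrier 123°, in the final form 129°. A turn about C11-C6 comes with the motion. A note on the source of these figures. The potential mimics ωB97M-V with def2-TZVPD. Finally, mind the direction of the turn. The passage with C5 facing C11 was not computed.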